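A: The forecaster could see the structures, the bonds that change, the level, the medium and what was asked. It saw no number of the calculation.

B: Then give me the structures it had.

A: As drawn, the step is `N#C[C@H:8]([CH2:2]C(F)(F)F)[O:4][CH:3]=[O:6]>>N#C/[CH:8]=[CH:2]/C(F)(F)F.[O:4]=[CH:3][OH:6]`.

A: The step drawn here, read from left to right, is an ester pyrolysis (syn elimination of an acid from a carboxylic or carbonic ester).

B: What can be read off the drawing alone?

A: C8 carries the cyano group and O4, and C2 carries the trifluoromethyl group and H2. O4 links C8 to C3, and O6 is the carbonyl oxygen on C3. H2-C2 breaks, C8-O4 breaks and H2-O6 forms. C2-C8 rises to a double bond, O4-C3 rises to a double bond and C3-O6 drops to a single bond. The products are `N#C/C=C/C(F)(F)F` and `O=CO`.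

B: How did the forecaster picture the motion?

A: The forecaster pictured one concerted motion with O6 plucking H2 from C2 as O4 departs from C8. It expected no charged intermediate.

B: And the two substituents?

A: The forecaster reasoned that the cyano group on C8 would disfavour carbocation character there. It reasoned that this should push the transition state away from the ionic extreme. It reasoned that the trifluoromethyl group on C2 would make H2 more acidic.

B: What did that mean for the height of the barrier?

A: The forecaster expected that acidity and the conjugation of the alkene with the cyano group to help the barrier a little. It guessed a value for the barrier from those two assists.

B: And the shape of the saddle point?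

A: The forecaster pictured C8-O4 as clearly broken but not far along. It expected the hydrogen to sit roughly midway between C2 and O6. The forecaster concluded that the transition state would be central, near neither reactant nor product.

B: Let us go to the calculation. How high is the climb?

A: For the energies, the setting, unless another is named: electronic energy, ωB97M-V/def2-TZVP//B3LYP-D3(BJ)/def2-SVP, the gas phase, with a barrier measured from the minimum at the reactant end of the path. In the calculation, one set of structures, the saddle point and the minima on both sides as optimised at B3LYP-D3(BJ)/def2-SVP, gives a barrier in electronic energy above the minimum at the reactant end of the path in the gas phase of 44.9 kcal/mol at B3LYP-D3(BJ)/def2-SVP, 47.7 kcal/mol at B3LYP-D3(BJ)/6-31G(d), 46.4 kcal/mol at PBE0-D3(BJ)/def2-SVP, 45.9 kcal/mol at PBE0-D3(BJ)/def2-TZVP and 49.8 kcal/mol at ωB97M-V/def2-TZVP. The blind forecast of 45.0 kcal/mol for the barrier in electronic energy above the minimum at the reactant end of the path at ωB97M-V/def2-TZVP//B3LYP-D3(BJ)/def2-SVP in the gas phase lies 4.8 kcal/mol under the calculated value.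

B: And the step as a whole?

A: It comes with a reaction energy of 9.2 kcal/mol at ωB97M-V/def2-TZVP//B3LYP-D3(BJ)/def2-SVP in the gas phase, in electronic energy, between the minima at the two ends of the path.

B: What does a continuum medium do to the climb?

A: At B3LYP-D3(BJ)/def2-SVP, in electronic energy, the SMD (solvation model based on density) continuum model of acetonitrile in place of the gas phase raises the barrier, counted from the reactant at its lowest located minimum, by 1.5 kcal/mol. At B3LYP-D3(BJ)/def2-SVP, in electronic energy, the SMD (solvation model based on density) continuum model of toluene in place of the gas phase moves the barrier, counted from the reactant at its lowest located minimum, by 0.8 kcal/mol: the two values count as about the same.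

B: Now the geometry. What happens to the carbon-oxygen bond that breaks?

A: The optimised structures run from C8-O4 measuring 1.43 Å at the reactant end of the path to C8-O4 measuring 1.89 Å at the transition state. The forecast of 1.95 Å for C8-O4 is 0.06 Å longer than the calculated value and counts as a hit.

B: And the hydrogen in transit?

A: On the carbon side the path opens with H2-C2 measuring 1.10 Å at the reactant end of the path and reaches H2-C2 measuring 1.39 Å at the transition state. On the oxygen side, the acid has H2-O6 measuring 0.98 Å at the product end of the path, and the saddle point has H2-O6 measuring 1.22 Å at the transition state. The forecast of 1.25 Å for H2-O6 is 0.03 Å longer than the calculated value and counts as a hit.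

B: How is the ring arranged at the saddle point?

A: The six reacting atoms form a ring there, with an angle H2-C2-C8-O4 of 11° at the transition state.

B: Does the path stop anywhere on the way?

A: The path has a single stage.

B: Then bond orders, please. How far has each bond come?

A: To fix the terms, the charges are IAO charges and the bond orders are of Wiberg's kind, in the IAO basis, at B3LYP-D3(BJ)/def2-SVP. The saddle point carries a bond order of 0.43 for H2-O6 at the transition state, a bond order of 0.40 for H2-C2 and a bond order of 0.44 for C8-O4. Around C3 it has a bond order of 1.46 for O4-C3 beside a bond order of 1.46 for C3-O6. Between the two alkene carbons stands a bond order of 1.27 for C2-C8.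

B: And as progress along the way to the products?

A: H2-O6 has covered 54% of the way to its product bond order. H2-C2 has covered 57% of the way to its product bond order. C8-O4 has covered 53% of the way to its product bond order. The three forming and breaking bonds have made 55% of their change in bond order on average. The blind forecast that the transition state would be central holds: the saddle point is central.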